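I start with the step as drawn: `FC([C:7]([c:4]1cc(c(O)cc1)OCCc1c(nc(s1)-c1ccc(Cl)cc1)C)O)(F)F.C(=O)([CH:5]=[CH2:6])OC>>c1(OCCc2c(C)nc(-c3ccc(Cl)cc3)s2)c[c:4](ccc1O)[C@:7](O)([CH2:6][CH:5]C(OC)=O)C(F)(F)F`. At first sight the forecaster thought that C7 was a tertiary benzylic radical spread into the aromatic ring.

Now I read the drawing for myself. C7 carries a hydroxyl group, a trifluoromethyl group and the ring through C4. C6 is the terminal carbon of the alkene. C5 carries the ester group. The new bond is C7-C6, and C6-C5 turns into a single bond. In the product the radical carbon is C5. The step is an addition of a carbon radical to an alkene bearing an acceptor group.

I have two questions. How high is the barrier, and how long is the forming bond at the transition state?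

The forecaster reasoned that the ring's para hydroxyl and meta alkoxy groups would add electron density. It reasoned that the hydroxyl on C7 would donate too. The forecaster concluded that the radical would be fairly nucleophilic and well matched to the electron-poor alkene. It expected the trifluoromethyl group to lower that donor ability somewhat. The forecaster judged the main cost to be the benzylic stabilisation given up on addition. It expected only an ester-stabilised radical in return. It also expected C7 to pay for pyramidalising next to the ring, the hydroxyl and the trifluoromethyl group. The forecaster argued that a more organised transition state would lose soft-mode entropy relative to the associated partners. It expected that loss to add to the electronic barrier in free energy. For the forming bond the forecaster reasoned that a stabilised radical on a substituted carbon would keep a long distance at the transition state, but that premise is mistaken, as stabilising the attacking radical normally makes the transition state later and the forming bond shorter.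

Now I turn to the calculation. Energies and structures were produced by a neural network potential named OrbMol v2. Gas-phase free energy (298 K and 1 atm, low modes treated after Grimme) is meant, counted from the complex of the two partners.

How high is the step? The calculation finds a barrier of 13.8 kcal/mol. The blind forecast of 12.0 kcal/mol for the barrier lies 1.8 kcal/mol under the calculated value. Next comes a -7.3 kcal/mol reaction energy, from start to end of the path. The start is one located arrangement of the partners, in one conformer, which need not be the lowest.

Then the bonds around the new one. The alkene bond shows C6-C5 measuring 1.33 Å at the path's start, a C6-C5 distance of 1.37 Å in the transition state and a C6-C5 distance of 1.48 Å at the product end of the path. The ring bond shows C4-C7 measuring 1.41 Å at the reactant end, a C4-C7 distance of 1.45 Å at the saddle and a C4-C7 distance of 1.52 Å at the path's end.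

Now the new bond. It shows C7-C6 of length 1.55 Å at the path's end and a C7-C6 distance of 2.17 Å at the saddle. The guess of 2.25 Å for C7-C6 is 0.08 Å longer than the calculated value. The potential aims to copy ωB97M-V/def2-TZVPD.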